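`CC(=O)[C:2](C)=[N+:1]=[N-:6].COC[N:5]=[CH2:3]`

Let's begin with what stays the same in both reactions: the imine `C=NCOC` meets a diazo compound whose C2 carries a methyl group. You can read the whole step off the drawings, the acetyl member as `CC(=O)[C:2](C)=[N+:1]=[N-:6].COC[N:5]=[CH2:3]>>COC[N:5]1[N:6]=[N:1][C@:2](C)(C(C)=O)[CH2:3]1` and the ethyl member as `CC[C:2](C)=[N+:1]=[N-:6].COC[N:5]=[CH2:3]>>CC[C@:2]1(C)[N:1]=[N:6][N:5](COC)[CH2:3]1`. In each, C2-C3 forms and N6-N5 forms, a ring of five atoms closes, C3-N5 drops to a single bond, and C2-N1 drops to a single bond.

So what differs? Only the second group on C2: an acetyl group in one member, an ethyl group in the other. That group sits directly on C2. C2 is a reacting atom, and it gains a bond in this step. What does the swap do to the barrier? And what do you find at each transition state?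

Take the barrier. Barriers are counted from the separated molecules; unless something else is named they are given in electronic energy, in the gas phase, at ωB97M-V/def2-TZVP//B3LYP-D3(BJ)/def2-SVP. For this pair, going from the ethyl member to the acetyl member raises the barrier in electronic energy above the separated molecules at ωB97M-V/def2-TZVP//B3LYP-D3(BJ)/def2-SVP in the gas phase by 6.3 kcal/mol, from 10.0 kcal/mol to 16.3 kcal/mol.

Now the transition states. The charges are IAO charges and the bond orders are of Wiberg's kind, in the IAO basis, at B3LYP-D3(BJ)/def2-SVP. At its transition state the acetyl member is s-trans: the oxygen of the carbonyl group lies on the side of its bond to C2 away from the double bond C2-N1.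

Start with C2-C3, the new bond at the carbon that carries the group. How does it stand against N6-N5? At the transition state of the ethyl member, C2-C3 is further along than N6-N5, and at the transition state of the acetyl member, N6-N5 is less advanced than C2-C3.

How far has the pair of new bonds come? The mean share of their change in bond order that the two forming bonds have made at the transition state of the acetyl member, 39%, is larger than that at the transition state of the ethyl member, 33%, and the transition state is early in both members. How evenly do they change? The synchronicity at the transition state of the acetyl member, 0.79, is larger than that at the transition state of the ethyl member, 0.70.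

What about charge on the four atoms that receive new bonds? On the imine side, the two members are about the same in the charge on C3 and the charge on N5, all at the transition state. On the diazo side, the charge on C2 at the transition state of the acetyl member, 0.01 e, is more negative than that at the transition state of the ethyl member, 0.04 e, and the charge on N6 at the transition state of the ethyl member, -0.05 e, is more negative than that at the transition state of the acetyl member, -0.02 e.

Where does the step end? The reaction energy in electronic energy between the separate, relaxed molecules of the two sides at ωB97M-V/def2-TZVP//B3LYP-D3(BJ)/def2-SVP in the gas phase for the ethyl member, -37.9 kcal/mol, is lower than that for the acetyl member, -27.6 kcal/mol.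

Finally, set this pair of barriers beside the earlier pair: the barrier in electronic energy above the separated molecules at B3LYP-D3(BJ)/def2-SVP in the gas phase for the acetyl member, 13.9 kcal/mol, is higher than that for the ethyl member, 7.1 kcal/mol.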